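`CC[CH2:5][C@@H:1](C=O)[O:6][C:4](SC)=[S:9]>>CC/[CH:5]=[CH:1]/C=O.CS[C:4](=[O:6])[SH:9]`

`CO[CH2:5][C@H:1](C=O)[O:6][C:4](SC)=[S:9]>>CO/[CH:5]=[CH:1]/C=O.CS[C:4](=[O:6])[SH:9]`

Read from left to right, both reactions drawn here are of one class: each is a Chugaev elimination.

The single change between the two structures lies on C5: the ethyl member carries an ethyl group there, bonded through its methylene carbon, and the methoxy member carries a methoxy group, bonded through its oxygen. The remaining connectivity of the two reactants is alike. Each reactant is an aldehyde in which C1, the carbon next to the aldehyde group, bears a hydrogen, C5 and O6. O6 is the oxygen of a xanthate ester and is bonded to C4, a thiocarbonyl carbon that also holds a methylthio group and the doubly bonded sulfur S9. C5 bears H5. In both reactions the H5-S9 bond forms, and the H5-C5 and C1-O6 bonds break. C5-C1 rises to a double bond, O6-C4 rises to a double bond, and C4-S9 drops to a single bond. The changed group thus stands directly on a reacting atom. One product is an unsaturated aldehyde, with the ethyl or methoxy group on C5 trans to the aldehyde group across C5-C1. The other, common to both reactions, has C4 bonded to O6 as a carbonyl oxygen, to S9 as a thiol sulfur bearing the former H5, and to the methylthio group.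

No structure is optimised anew for either level: the geometries are those of B3LYP-D3(BJ)/def2-SVP; the two barriers have the same kind of zero: the reactant at its lowest located minimum; a gap is called only where it is larger than 1.0 kcal/mol; the kind of energy and the medium stay the same throughout: electronic energy, in the gas phase.

At B3LYP-D3(BJ)/def2-SVP the calculation gives 35.6 kcal/mol for the ethyl member and 38.5 kcal/mol for the methoxy member; between the two lies a gap of 2.9 kcal/mol, the ethyl member being the lower.

At ωB97M-V/def2-TZVP the barrier is 42.9 kcal/mol for the ethyl member and 46.4 kcal/mol for the methoxy member; the ethyl member's is the lower by 3.5 kcal/mol.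

The barriers move by +7.3 kcal/mol for the ethyl member and by +7.9 kcal/mol for the methoxy member between B3LYP-D3(BJ)/def2-SVP and ωB97M-V/def2-TZVP; taken as the methoxy member's barrier less the ethyl member's, the gap is +2.9 kcal/mol at B3LYP-D3(BJ)/def2-SVP and +3.5 kcal/mol at ωB97M-V/def2-TZVP, a move of 0.6 kcal/mol.

Over 123 counted pairs, made of 139 reactions of this class, the same change of level moves a barrier by 6.1 kcal/mol in the median and a pair's gap by 0.7 kcal/mol, sizes without sign; eight of ten gaps move by 1.3 kcal/mol or less; the order that is called at B3LYP-D3(BJ)/def2-SVP, in 85 pairs, stands at ωB97M-V/def2-TZVP in 68, is turned round in none and is too close to call in 17; the class's count takes in this pair too.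

Where a further pair of the class comes in, the gap at ωB97M-V/def2-TZVP is estimated as the gap at B3LYP-D3(BJ)/def2-SVP, plus or minus 1.3 kcal/mol in eight cases of ten; the barriers themselves move at least twice as far: 6.1 kcal/mol in the median against 0.7 kcal/mol; none of these numbers says how accurate either level is.

The gap of this pair moves by 0.6 kcal/mol, which lies within the 1.3 kcal/mol that covers eight cases of ten; the ethyl member has the lower barrier at B3LYP-D3(BJ)/def2-SVP and at ωB97M-V/def2-TZVP alike: the order holds.

How often such an estimate holds was counted on some computed cases of the class; for further cases it may hold less often.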